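Here is the reaction on the board, so read it along with me: `C/[N:2]=[N+:7](\C)[N-:6]C(=O)C(F)(F)F.CC(=O)[C:1]#[CH:9]>>CC(=O)[C:1]1=[CH:9][N:2](C)[N:7](C)[N:6]1C(=O)C(F)(F)F`. What sits on the reacting atoms? On the left you have a chain of three nitrogens. N2 carries a methyl group and is drawn with a double bond to N7. N7 carries the second methyl group and the formal positive charge. N6, at the other end of the chain, carries the formal negative charge and a trifluoroacetyl group, so a carbonyl carbon stands right next to N6, with the trifluoromethyl group one atom further out. The other molecule has a carbon-carbon triple bond at the end of its chain: C9 carries a hydrogen, and C1 carries an acetyl group.

Which new bonds must form? You can read two off the product: N2-C9 forms and N6-C1 forms. So the end of the chain with the methyl group meets the carbon with the hydrogen, and the end with the trifluoroacetyl group meets the carbon with the acetyl group. What becomes of the old multiple bonds? N2-N7 drops to a single bond, and C9-C1 goes from a triple to a double bond. And N7? It takes on no new partner; it keeps its methyl group and stays between N2 and N6.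

Now walk around the product as drawn: C1, C9, N2, N7 and N6 make a ring of five atoms, with the double bond between C1 and C9. You will find no formal charges left in that drawing. The acetyl group on C1 and the trifluoroacetyl group on N6 stand on neighbouring ring atoms, and the two methyl groups on N2 and N7 do as well. At the transition state the reacting atoms form a ring of five atoms.

No structure was relaxed in a solvent: each number there rests on single points at the gas-phase geometries and is set against the gas phase; energies are electronic, at B3LYP-D3(BJ)/def2-SVP, the barrier counted from the complex of the two partners; 0.5 kcal/mol or less counts as about the same. The calculation finds a barrier of 13.9 kcal/mol in the gas phase for this step. Acetonitrile lowers the barrier by 0.4 kcal/mol in the conductor-like model and lowers it by 0.6 kcal/mol in SMD: the first counts as about the same as in the gas phase. Toluene lowers the barrier by 0.1 kcal/mol in the conductor-like model and lowers it by 0.5 kcal/mol in SMD: both count as about the same as in the gas phase. Acetonitrile and toluene leave the barrier about where the other does, 0.3 kcal/mol apart, both in the conductor-like model. By charge is meant the IAO charge. The labelled atoms are N2, N7 and N6 of the nitrogen chain and C1 and C9 of the triple bond, where N2-C9 and N6-C1 form, N2-N7 drops to a single bond and C9-C1 goes from a triple to a double bond. Signs aside, the labelled atoms bear 0.23 e less charge at the transition state than at the reactant end of the path. In every 100 steps computed alike whose labelled atoms bear over 0.10 e less charge, signs aside, at the transition state, acetonitrile in the conductor-like model lowers the barrier in 31, raises it in 33 and leaves it about the same in 36: this step belongs to the 36 with about the same barrier; in SMD acetonitrile lowers this step's barrier.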